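`COC(=O)C[C:7](=[CH2:8])[CH2:5][S:2][C:3]#[N:1]>>COC(=O)C[C:7]([CH2:8][N:1]=[C:3]=[S:2])=[CH2:5]`

`C[Si](C)(C)O[C:7](=[CH2:8])[CH2:5][S:2][C:3]#[N:1]>>C[Si](C)(C)O[C:7]([CH2:8][N:1]=[C:3]=[S:2])=[CH2:5]`

As drawn, from left to right, either reaction is a [3,3]-sigmatropic rearrangement of an allylic cyanate or thiocyanate to an isocyanate or isothiocyanate.

What stays the same in both reactions is the chain of six atoms N1, C3, S2, C5, C7 and C8. In each reactant, the cyano carbon C3, triple-bonded to N1, is attached to the sulfur S2. S2 is bonded to the methylene carbon C5, and C5 to C7, which carries a double bond to the terminal methylene carbon C8. Each reactant is an allylic thiocyanate. In the same step, N1-C8 forms and S2-C5 breaks. C7-C8 drops to a single bond, while C5-C7 and C3-S2 each rise to a double bond, and N1-C3, triple as drawn, is double in the product. The one group that differs stands on C7, an atom at which no bond forms or breaks, and next to C5 and C8, the two carbons at which those bonds do. In the (methoxycarbonyl)methyl member, C7 bears a methylene carbon carrying a methyl ester. In the trimethylsiloxy member, C7 bears an oxygen bonded to a silicon with three methyl groups. Each product is an allylic isothiocyanate with S2 terminal, C5 as its terminal methylene, and the group of its member on C7.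

No lower barrier is named where the two lie within 1.0 kcal/mol; each structure is the one optimised in the gas phase, with the solvent model added by a single-point calculation; the zero of both barriers is the reactant at its lowest located minimum; all barriers here are electronic energies from one level, B3LYP-D3(BJ)/def2-SVP. The barriers in the gas phase are 19.9 kcal/mol for the (methoxycarbonyl)methyl member and 20.6 kcal/mol for the trimethylsiloxy member; the gap, 0.7 kcal/mol, is too close to call. The (methoxycarbonyl)methyl member's barrier stands at 19.7 kcal/mol and the trimethylsiloxy member's at 20.8 kcal/mol in a conductor-like polarizable continuum model of toluene, a gap of 1.1 kcal/mol with the (methoxycarbonyl)methyl member as the lower. Set against the gas phase, the conductor-like model of toluene moves the (methoxycarbonyl)methyl member's barrier by -0.2 kcal/mol and the trimethylsiloxy member's by +0.2 kcal/mol; the gap between the two, counted as the trimethylsiloxy member's barrier less the (methoxycarbonyl)methyl member's, changes from +0.7 kcal/mol to +1.1 kcal/mol, by 0.4 kcal/mol. With 206 pairs of 148 reactions of this class counted, barriers move by 0.6 kcal/mol in the median, gaps by 0.4 kcal/mol, each taken without its sign; in eight of ten pairs the gap moves by 1.1 kcal/mol at most; among the 141 pairs with a called gap in the gas phase the order is the same in the conductor-like model of toluene for 137, the other way round for none and too close to call for 4; this pair is one of those counted. Turning to a further pair of the class, the estimate of the gap in the conductor-like model of toluene is the gap in the gas phase, to within 1.1 kcal/mol in eight cases of ten; a single barrier moves further, though by less than twice as much: 0.6 kcal/mol in the median against 0.4 kcal/mol; these numbers are on the change of medium alone, not on how true the continuum model is. With 0.4 kcal/mol, the move of this pair's gap lies within the allowance of 1.1 kcal/mol; and an order that cannot be called in the gas phase is called in the conductor-like model of toluene: the lower barrier is the (methoxycarbonyl)methyl member's.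

How often such an estimate holds was counted on some computed cases of the class; for further cases it may hold less often.

With the geometries unchanged, a better level, ωB97M-V/def2-TZVP, gives gas-phase barriers of 28.7 kcal/mol for the (methoxycarbonyl)methyl member and 29.6 kcal/mol for the trimethylsiloxy member.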